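In the reactant `[H]/N=[CH:9]\[C@H:4](O)[C:2](N)=[O:5]`, C4 carries a hydroxyl group and sits between two carbons: C9, the carbon of an imine group, and C2, the carbon of a primary amide whose oxygen is O5. C9 bears a hydrogen besides its doubly bonded nitrogen. C2 bears an amino group.

What has to happen to reach `[H]/N=[CH:9]\[O:5]/[C:2](N)=[CH:4]\O`? The bond C9-O5 forms and the bond C4-C9 breaks, so the imine carbon moves from carbon to oxygen. As drawn, C4-C2 rises to a double bond and C2-O5 drops to a single bond. The reacting atoms C9, C4, C2 and O5 form a ring of four atoms at the transition state.

How would one judge this from the structures alone? The forecaster reasoned that the migrating carbon could not overlap well with both ends of so small a ring at once. It reasoned further that the amide oxygen would be a weak nucleophile, and that the climb should be costly even with help from the hydroxyl, amino and imine groups. The forecaster thought that O5 would have to come close to C9 before the carbon-carbon bond had any reason to break, so the new contact was expected to develop ahead of the cleavage. The saddle point was expected near the middle of the path. The forecaster pictured a single passage over one saddle point, and no intermediate shoulder was expected.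

Two conventions come before the numbers. For the energies, what follows is electronic energy at B3LYP-D3(BJ)/def2-SVP in the gas phase wherever nothing else is named, with each barrier counted from the minimum at the reactant end of the path. For the bonds, bond orders are Wiberg bond orders in the IAO basis.

Where do the two bonds of C9 stand on the way up? In the calculation, 24% into the stretch of the path in which the bonds change, the electronic energy at B3LYP-D3(BJ)/def2-SVP in the gas phase stands at 52.6 kcal/mol above the minimum at the reactant end of the path; C9-O5 is 2.10 Å long (bond order 0.12), C4-C9 is 1.88 Å long (0.75).

The next place to look at the same two bonds is the top of the profile. There, 54% into that stretch the energy stands at 76.6 kcal/mol; C9-O5 is 1.79 Å long (bond order 0.46), C4-C9 is 2.15 Å long (0.35).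

Where does that put the saddle point? The blind forecast that the transition state would be central holds: judged by how far the bond changes have come, the transition state is central.

Is there any resting place on the way? As to the shape of the profile, the forecast that the path would run in one stage holds: the path runs in one stage.

Which of the two bonds of C9 moves first? On the sequence, the forecast that C9-O5 would change before C4-C9 along the path has the numbers leaning against it: the bond orders put the breaking of C4-C9 ahead, though the lead is not wide enough on every measure for a firm call.

How high is the climb? The path has a barrier of 76.6 kcal/mol in electronic energy above the minimum at the reactant end of the path at B3LYP-D3(BJ)/def2-SVP in the gas phase. A single-point energy on the same geometries yields a barrier of 79.3 kcal/mol in electronic energy above the minimum at the reactant end of the path at ωB97M-V/def2-TZVP//B3LYP-D3(BJ)/def2-SVP in the gas phase. Concerning the height, the blind forecast of 42.0 kcal/mol for the barrier in electronic energy above the minimum at the reactant end of the path at B3LYP-D3(BJ)/def2-SVP in the gas phase came out 34.6 kcal/mol too low.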